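`C[C:5]#[N+:3][CH2-:1].C[N:8]=[CH2:9]>>C[C:5]1=[N:3][CH2:1][N:8](C)[CH2:9]1`

`[CH:5]#[N+:3][CH2-:1].C[N:8]=[CH2:9]>>C[N:8]1[CH2:1][N:3]=[CH:5][CH2:9]1`

One class holds both reactions shown: taken from left to right as drawn, either one is a 1,3-dipolar cycloaddition of a nitrile ylide to an imine.

The imine is the same in both reactions: N8 carries a methyl group and is double-bonded to the methylene carbon C9. On the left-hand side of each reaction it stands beside a nitrile ylide, a chain of C5, N3 and C1, with a triple bond between C5 and N3, a positive charge on N3 and a negative charge on the methylene end C1. On the right-hand side stands one molecule, a five-membered ring of C5, N3, C1, N8 and C9. It has two bonds that the left-hand side lacks: C5-C9 and C1-N8. The C9-N8 bond drops to a single bond, the triple bond of the ylide is a double bond in the ring, and no bond is gone outright. The one changed group sits on C5: the methyl member has a methyl group there, the hydrogen member a hydrogen. On both sides it stands directly on C5, an atom whose bonds change.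

Reaction energies are ranked with their signs, the more negative being the lower, and not ranked at 1.0 kcal/mol or less apart; the same structures, those optimised at B3LYP-D3(BJ)/def2-SVP, are used at both levels; a reaction energy is, for both members, the difference between the separate, relaxed molecules of the two sides, left-hand side subtracted from right-hand side; neither the kind of energy nor the medium changes: each number is an electronic reaction energy in the gas phase.

At B3LYP/def2-SVP the reaction energy of the methyl member is -59.0 kcal/mol and that of the hydrogen member -58.0 kcal/mol; with a difference of 1.0 kcal/mol no lower member is named.

At B3LYP-D3(BJ)/def2-SVP the methyl member shows a reaction energy of -64.6 kcal/mol, the hydrogen member one of -62.7 kcal/mol, so that the methyl member lies 1.9 kcal/mol lower.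

Run the hydrogen member's reaction forwards and the methyl member's backwards, on paper: the energy of that exchange is the hydrogen member's reaction energy less the methyl member's.

As the level changes, the methyl member's reaction energy shifts by -5.6 kcal/mol, the hydrogen member's by -4.7 kcal/mol: the difference goes from +1.0 kcal/mol to +1.9 kcal/mol, a change of 0.9 kcal/mol.

From 41 reactions of this class 41 pairs were formed and counted: the median sizes are 6.7 kcal/mol for the shift of a reaction energy and 0.8 kcal/mol for the change of a difference; in eight pairs out of ten the change stays at 1.5 kcal/mol or less; a lower member is named at B3LYP/def2-SVP in 20 pairs; at B3LYP-D3(BJ)/def2-SVP that member stays lower in 20, gives way in none, and the call is too close in none; the pairs counted for the class include this pair.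

If a pair is a new one of this class, take the difference at B3LYP-D3(BJ)/def2-SVP to be its value at B3LYP/def2-SVP: within 1.5 kcal/mol of that value eight times out of ten; the lower member stays the lower in 20 of 20 pairs that can be ranked; for a single reaction energy the median shift is 6.7 kcal/mol: at least twice a difference's 0.8 kcal/mol; the 1.5 kcal/mol reflects how the differences scatter, not how accurate either level is.

This pair's own difference changes by 0.9 kcal/mol between the two settings, within the rule's 1.5 kcal/mol; at B3LYP/def2-SVP no lower member can be named, while at B3LYP-D3(BJ)/def2-SVP the methyl member lies lower.

How often such an estimate holds was counted on some computed cases of the class; for further cases it may hold less often.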